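The bonds to be made and broken lie in `CC[C:9](=[O:6])/[C:2](Cl)=[C:1](/C)[O:4][C:5](C)=O>>CC/[C:9]([O:6][C:5](C)=O)=[C:2](\Cl)[C:1](C)=[O:4]`: O6-C5 is made and O4-C5 is broken. The step drawn here, read from left to right, is a 1,5-shift of an acyl group between the two oxygens of an enol ester of a 1,3-dicarbonyl compound.

The reactant is an open chain built around the double bond between C2 and C1. C2 bears a chlorine atom and the ketone carbon C9. C9 bears an ethyl group and is doubly bonded to O6. C1 bears a methyl group and O4, and O4 is the ester oxygen, singly bonded to C5. C5 is the carbonyl carbon of an acetyl group: it bears a methyl group and a doubly bonded oxygen that carries no label. The double bond is drawn with C9 and O4 on the same side.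

The acetyl group changes oxygen through C5: O4-C5 breaks, and O6-C5 forms. Four other bonds change in order as drawn. C9-C2 rises to a double bond, and C1-O4 rises to a double bond. O6-C9 drops to a single bond, and C2-C1 drops to a single bond. The chlorine atom, the ethyl group and both methyl groups stay on the atoms that bear them in the reactant, and the acetyl group keeps its own carbonyl oxygen.

The product is new in three places: O6 is now the ester oxygen, C9 is now an alkene carbon, and C1 is now a ketone carbon with O4 as its carbonyl oxygen. Its new double bond is drawn with O6 and C1 on the same side.

Counted from the reactant at its lowest located minimum; in this class one molecule passes through the saddle point; all at B3LYP-D3(BJ)/def2-SVP in the gas phase, the geometries and harmonic frequencies too. Vibrations keep half a quantum each even at absolute zero: the zero-point energy; its change on the way to the saddle point goes into the barrier. In electronic energy 12.9 kcal/mol, with zero-point energy 12.8 kcal/mol: this reaction's correction comes to -0.1 kcal/mol. 213 reactions of the class are counted: their median correction is -0.5 kcal/mol, and four of five run from -0.9 kcal/mol to -0.3 kcal/mol. Taking 0.5 kcal/mol off the electronic barrier of each of these reactions gave the one with zero-point energy to within 0.4 kcal/mol in at least four cases in five: the margin to keep. For this reaction the median correction gives 12.4 kcal/mol, the computed barrier 12.8 kcal/mol: a gap of 0.4 kcal/mol, inside the margin.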